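As drawn, a methyl group sits on each of the three nitrogens and another on one alkene carbon in `C/[N:6]=[N+:7](\C)[N-:2]C.C[CH:8]=[CH2:1]>>C[N:6]1[N:7](C)[N:2](C)[C@@H:8](C)[CH2:1]1`. The step drawn here, read from left to right, is a 1,3-dipolar cycloaddition of an azimine to an alkene.

The azimine, `C/[N:6]=[N+:7](\C)[N-:2]C`, is an open chain of three nitrogens. N6, at one end of the chain, carries a methyl group and is joined by a double bond to N7. The central atom N7 also carries a methyl group and bears the formal positive charge. N2, at the other end, is joined to N7 by a single bond, carries a methyl group and bears the formal negative charge. The two formal charges stand on neighbouring atoms, and the molecule as drawn is neutral overall. The alkene, `C[CH:8]=[CH2:1]`, is propene: C8 bears a methyl group and one hydrogen, and C1 is the methylene end of the double bond.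

Two bonds form. N6-C1 links the doubly bonded end of the azimine to the methylene end of the alkene, and N2-C8 links the negatively charged end of the azimine to the methyl-bearing alkene carbon. N6-N7 drops to a single bond, and C1-C8 drops to a single bond. N7-N2 is drawn single on both sides of the arrow.

The product, `C[N:6]1[N:7](C)[N:2](C)[C@@H:8](C)[CH2:1]1`, has a new saturated five-membered ring of three adjacent nitrogens and two adjacent carbons, and it has no formal charges. C8 is now a stereocentre bearing its methyl group and one hydrogen, and C1 is a ring methylene.

Electronic energies in the gas phase, barriers from the separated molecules; both levels on geometries from B3LYP-D3(BJ)/def2-SVP. -8.9 kcal/mol: by so much this step's barrier moves from B3LYP/def2-SVP, 24.8 kcal/mol, to B3LYP-D3(BJ)/def2-SVP, 15.9 kcal/mol. Among the 162 steps of its class computed alike the median move is -10.3 kcal/mol; between -11.6 kcal/mol and -8.5 kcal/mol lie eight of ten: this step lies inside that span. Add the class's median to a barrier at B3LYP/def2-SVP: in eight of ten or more of these steps the sum lay within 1.8 kcal/mol of the barrier at B3LYP-D3(BJ)/def2-SVP; on a next step of the class allow for as much. For this step the sum is 14.5 kcal/mol and the barrier at B3LYP-D3(BJ)/def2-SVP 15.9 kcal/mol: 1.4 kcal/mol apart, within the allowance; without the median added the miss is 8.9 kcal/mol; this step is itself among the 162 steps counted.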